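What does the step `C[C:6]#[N+:4][CH2-:7].CC/[CH:9]=[CH:8]/[N+](=O)[O-]>>CC[C@H:9]1[C:6](C)=[N:4][CH2:7][C@@H:8]1[N+](=O)[O-]` build from its two molecules, atom by atom?

On the left, `C[C:6]#[N+:4][CH2-:7]` carries a methyl group on C6 and has a methylene end at C7, with N4 between them; `CC/[CH:9]=[CH:8]/[N+](=O)[O-]` carries an ethyl group on C9 and a nitro group on C8, and each of these two alkene carbons bears one hydrogen. The step drawn here, read from left to right, is a 1,3-dipolar cycloaddition of a nitrile ylide to an alkene.

In the ylide as drawn, N4 holds the formal positive charge, C7 holds the formal negative charge, and a triple bond joins C6 to N4. The alkene is drawn trans across C9 and C8. On the right stands one molecule, `CC[C@H:9]1[C:6](C)=[N:4][CH2:7][C@@H:8]1[N+](=O)[O-]`. Two bonds form, C6-C9 and C7-C8, and no pair of bonded atoms comes apart. C9-C8 drops to a single bond. The carbon-nitrogen triple bond of the ylide appears as a carbon-nitrogen double bond in the product, where N4 and C7 carry no formal charge. The product's ring has five atoms: C6, N4, C7, C8 and C9. C6 is now bonded to its methyl group, N4 and C9. C8 bears the nitro group, one hydrogen, C7 and C9; C9 bears the ethyl group, one hydrogen, C6 and C8; each of these two carbons is drawn as a stereocentre.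

Electronic energies in the gas phase are used throughout; the two levels differ in how the energy is computed, not in the structures: the geometries are those of B3LYP-D3(BJ)/def2-SVP; each reaction energy is taken between the separate, relaxed molecules of the two sides. From B3LYP-D3(BJ)/def2-SVP to ωB97M-V/def2-TZVP this step's reaction energy goes from -72.2 kcal/mol to -79.1 kcal/mol; the shift is -6.9 kcal/mol. For this class (262 counted steps), the shift has a median of -6.6 kcal/mol, eight of ten from -7.9 kcal/mol to -5.8 kcal/mol; this step, one of those counted, lies inside that span. With a further step of this class in hand, the class's rule gives that step's reaction energy at ωB97M-V/def2-TZVP as the one at B3LYP-D3(BJ)/def2-SVP less 6.6 kcal/mol; 1.3 kcal/mol is the margin, that span's farthest reach from its median; what the margin covers is the shift's spread among the counted steps, not the error of either level. For this step the rule yields -72.2 kcal/mol less 6.6 kcal/mol, that is -78.8 kcal/mol; the value computed at ωB97M-V/def2-TZVP is -79.1 kcal/mol, 0.3 kcal/mol away, inside the margin.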